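For the step `CC(C)(C)[N+:9](=[CH2:6])[O-:3].OC[C:5]#[CH:2]>>CC(C)(C)[N:9]1[CH2:6][C:5](CO)=[CH:2][O:3]1`, which bonds change between which atoms, and what barrier does the calculation give for it?

The step drawn here, read from left to right, is a 1,3-dipolar cycloaddition of a nitrone to an alkyne.

In the nitrone `CC(C)(C)[N+:9](=[CH2:6])[O-:3]`, C6 is a methylene end: it bears two hydrogens and is joined by a double bond to N9. N9 carries the formal positive charge and a tert-butyl group, and a single bond joins it to O3. O3 carries the formal negative charge and bears no further group. The three atoms C6, N9 and O3 make an open chain with the tert-butyl group on its middle atom, and C6 and O3 are the two ends of that chain.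

In the alkyne `OC[C:5]#[CH:2]`, a triple bond joins C5 and C2. C2 is the terminal carbon and bears one hydrogen. C5 bears a hydroxymethyl group, a methylene carbon with a hydroxyl group on it. This molecule carries no formal charge.

The labels pair the ends of the two molecules: the methylene end C6 goes with the substituted alkyne carbon C5, and the oxygen O3 goes with the terminal carbon C2. Two bonds form, the new bonds C6-C5 and O3-C2, and no bond breaks as drawn. In the same step, C6-N9 drops to a single bond and C5-C2 drops to a double bond. N9-O3 is drawn as a single bond on both sides of the arrow. Every hydrogen stays on its atom as drawn.

New in the product `CC(C)(C)[N:9]1[CH2:6][C:5](CO)=[CH:2][O:3]1` is a ring of five atoms, running N9, C6, C5, C2, O3 and back to N9. C5 now bears C6 and the hydroxymethyl group, C2 bears O3 and its hydrogen, and the formal charges on N9 and O3 are gone.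

In this class two molecules meet at the saddle point; level, geometries and harmonic frequencies: B3LYP-D3(BJ)/def2-SVP, gas phase; both barriers count from the separated molecules.

Added here is the change in zero-point energy, the energy that a molecule's vibrations keep even at absolute zero.

In electronic energy 7.7 kcal/mol, with zero-point energy 8.9 kcal/mol: this reaction's correction comes to +1.2 kcal/mol.

Over 203 counted reactions of the class: a median of +1.1 kcal/mol, +0.8 kcal/mol to +1.4 kcal/mol for four in five.

Among these reactions a correction of +1.1 kcal/mol brought the electronic barrier to the one with zero-point energy, within a margin of 0.3 kcal/mol, in at least four cases in five.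

Here: 7.7 kcal/mol plus 1.1 kcal/mol makes 8.8 kcal/mol, against 8.9 kcal/mol computed: 0.1 kcal/mol apart, inside the margin.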